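Two bonds form in `O=[C:5]=[C:7](F)F.FC(F)C[C:4]#[CH:1]>>O=[C:5]1[C:7](F)(F)[C:4](CC(F)F)=[CH:1]1`: C7-C4 joins the difluorinated carbon of one molecule to the inner alkyne carbon of the other, and C5-C1 joins the carbonyl carbon to the terminal alkyne carbon. No bond breaks outright: C7-C5 drops to a single bond, and C1-C4 drops to a double bond. Atoms C5, C7, C4 and C1 end up in one ring, and the side chain with its difluoromethyl end stays on C4.

The step drawn here, read from left to right, is a [2+2] cycloaddition of a ketene with an alkyne to a cyclobutenone.

How high is the saddle point on the way to that ring? Does its height depend on the kind of energy quoted? Does it depend on where the count starts?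

The height needs a convention. Unless something else is named, an energy here is an electronic energy at ωB97M-V/def2-TZVP on geometries from B3LYP-D3(BJ)/def2-SVP in the gas phase and a barrier is counted from the separated molecules. On this footing the calculation finds an 8.1 kcal/mol barrier at ωB97M-V/def2-TZVP//B3LYP-D3(BJ)/def2-SVP in the gas phase, in electronic energy, above the separated molecules.

What does zero-point energy do to that figure? Going from electronic energy to electronic energy with zero-point energy at B3LYP-D3(BJ)/def2-SVP in the gas phase moves the barrier, counted from the separated molecules, by 0.4 kcal/mol: the two values count as about the same. The barrier of this kind is an 8.5 kcal/mol barrier at ωB97M-V/def2-TZVP//B3LYP-D3(BJ)/def2-SVP in the gas phase, in electronic energy with zero-point energy, above the separated molecules.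

Enthalpy is the next kind to settle. The enthalpy of activation is the heat taken up in going from the starting molecules to the saddle point at constant pressure. Going from electronic energy to enthalpy at B3LYP-D3(BJ)/def2-SVP in the gas phase moves the barrier, counted from the separated molecules, by 0.0 kcal/mol: the two values count as about the same. The computed value is an 8.1 kcal/mol barrier at ωB97M-V/def2-TZVP//B3LYP-D3(BJ)/def2-SVP in the gas phase, in enthalpy, above the separated molecules.

What happens with free energy? Going from electronic energy to free energy (harmonic, 1 atm) at B3LYP-D3(BJ)/def2-SVP in the gas phase raises the barrier, counted from the separated molecules, by 12.0 kcal/mol. The saddle point then stands at a 20.1 kcal/mol barrier at ωB97M-V/def2-TZVP//B3LYP-D3(BJ)/def2-SVP in the gas phase, in free energy (harmonic, 1 atm), above the separated molecules.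

The treatment of low modes is a further choice, and it gives a 21.2 kcal/mol barrier at ωB97M-V/def2-TZVP//B3LYP-D3(BJ)/def2-SVP in the gas phase, in free energy (low modes after Grimme, 1 atm), above the separated molecules. A change of standard state brings a 19.3 kcal/mol barrier at ωB97M-V/def2-TZVP//B3LYP-D3(BJ)/def2-SVP in the gas phase, in free energy (low modes after Grimme, 1 M), above the separated molecules.

From where is the barrier counted? Two partners can be taken as separated molecules or as the complex they form. With that complex as the zero, the saddle point has a 10.9 kcal/mol barrier at ωB97M-V/def2-TZVP//B3LYP-D3(BJ)/def2-SVP in the gas phase, in electronic energy, above the complex of the two partners. The same zero in the last kind of free energy gives a 13.2 kcal/mol barrier at ωB97M-V/def2-TZVP//B3LYP-D3(BJ)/def2-SVP in the gas phase, in free energy (low modes after Grimme, 1 M), above the complex of the two partners.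

Where does the step lead? The path has a -69.1 kcal/mol reaction energy at B3LYP-D3(BJ)/def2-SVP in the gas phase, in electronic energy, between the minima at the two ends of the path. It also has a -70.1 kcal/mol reaction energy at ωB97M-V/def2-TZVP//B3LYP-D3(BJ)/def2-SVP in the gas phase, in electronic energy, between the minima at the two ends of the path.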